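The difluoromethyl member: `C[C:8](=[O:6])[N:4](C(F)F)[Si:9](C)(C)C>>C/[C:8]([O:6][Si:9](C)(C)C)=[N:4]\C(F)F`. The isopropyl member: `CC(C)[N:4]([C:8](C)=[O:6])[Si:9](C)(C)C>>CC(C)/[N:4]=[C:8](\C)[O:6][Si:9](C)(C)C`. The two reactions drawn here belong to one class: read from left to right, each is a 1,3-shift of a silyl group from nitrogen to oxygen.

Same in both: an acetamide skeleton with a trimethylsilyl group on nitrogen. C8 carries a methyl group and a double bond to O6, and a single bond joins C8 to N4. N4 has three single bonds, to C8, to Si9 and to the group that varies. Si9 keeps its three methyl groups all the way across. For both members, the new bond Si9-O6 forms and Si9-N4 breaks. In the same step N4-C8 rises to a double bond and C8-O6 drops to a single bond.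

The one group that differs is the carbon substituent on N4. In the difluoromethyl member that carbon holds two fluorines and a hydrogen; in the isopropyl member it holds two methyl groups and a hydrogen. The group sits directly on N4, a reacting atom, and its own bonds stay as drawn. Each product is a silyl imidate, with the trimethylsilyl group on O6 and the difluoromethyl or isopropyl group still on N4.

The numbers compared are barriers at B3LYP-D3(BJ)/def2-SVP in the gas phase; for either member a barrier is the height above the reactant at its lowest located minimum; each structure is optimised at B3LYP-D3(BJ)/def2-SVP, and the harmonic frequencies are computed on it at the same level; two barriers that lie 1.0 kcal/mol or less apart count as too close to call; a free energy here means 298.15 K and an ideal gas at 1 atm for every molecule. In electronic energy one finds a barrier of 18.3 kcal/mol for the difluoromethyl member and of 14.7 kcal/mol for the isopropyl member: the two lie 3.6 kcal/mol apart, and the isopropyl member has the lower barrier. In free energy the calculation gives 17.3 kcal/mol for the difluoromethyl member and 14.0 kcal/mol for the isopropyl member: the two lie 3.3 kcal/mol apart, and the isopropyl member has the lower barrier. The barriers move by -1.0 kcal/mol for the difluoromethyl member and by -0.7 kcal/mol for the isopropyl member between electronic energy and free energy; taken as the isopropyl member's barrier less the difluoromethyl member's, the gap is -3.6 kcal/mol in electronic energy and -3.3 kcal/mol in free energy, a move of 0.3 kcal/mol. Among 236 counted pairs that 163 reactions of the class form, the sizes of the moves have these medians: 0.6 kcal/mol for a barrier, 0.5 kcal/mol for a gap; for eight of ten gaps the move is 1.2 kcal/mol or less; taken over the 158 pairs whose gap is called in electronic energy: the same order in free energy in 127, the other order in 2, too close to call in 29; this pair is one of those counted. As for a further pair of this class, the estimate of the gap in free energy is the gap in electronic energy, to within 1.2 kcal/mol in eight cases of ten; a barrier by itself moves by 0.6 kcal/mol in the median, more than a gap (0.5 kcal/mol) but less than twice as far; what is counted is what the change of the kind of energy does to a pair's gap, not the error of the harmonic treatment. Worked on this pair: a move of 0.3 kcal/mol, within the allowance of 1.2 kcal/mol; the pair's order holds: the isopropyl member has the lower barrier in electronic energy and in free energy.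

How often such an estimate holds was counted on some computed cases of the class; for further cases it may hold less often.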